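Here is what the forecaster saw: `COC(OC)[SiH2:8][CH2:9][C:2]#[N:6]>>COC(OC)[SiH2:8][N:6]=[C:2]=[CH2:9]`. First thought: the forecaster pictured Si8 bridging C9 and N6 in one cyclic arrangement. As drawn, from left to right, this step is a 1,3 shift of silicon from carbon to nitrogen in alpha-silyl nitriles.

I read the drawing before anything else. Si8 carries two hydrogens and a dimethoxymethyl group. On the left, Si8 is bonded to C9, C9 to C2, and C2 to N6 by a triple bond. On the right, Si8 is bonded to N6, and N6, C2 and C9 form a chain joined by two double bonds. So Si8-C9 breaks and Si8-N6 forms. C9-C2 rises to a double bond. C2-N6 goes from triple to double. I commit to that and move on.

The forecaster reasoned that both changes should run as one event. It reasoned that silicon would tolerate extra partners far better than carbon, and that this should ease the barrier. The forecaster judged that Si8-C9 would be the long and weak bond and Si8-N6 the shorter and stronger one. It concluded that the step should be roughly balanced. A bridged geometry and a balanced step should put the transition state at the centre of the path. It expected both bonds to be stretched at the transition state, and it guessed a length for each. It also guessed one figure for the barrier.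

Now I turn to the calculation. I take the geometry first. At the top of the path the calculation has a single imaginary frequency of 406i cm-1. I ask which atoms move in that mode. Si8-N6 makes up 48% of the stretching of the two forming and breaking bonds in the imaginary mode. Si8-C9 makes up 52% of the stretching of the two forming and breaking bonds in the imaginary mode.

Next, the bond that is lost. The reactant has an Si8-C9 distance of 1.91 Å at the reactant end of the path. Then comes an Si8-C9 distance of 2.41 Å at the transition state. The forecast of 2.30 Å for Si8-C9 came out 0.11 Å too short, which counts as a hit.

Now the new bond. I write down an Si8-N6 distance of 2.20 Å. The forecast of 2.05 Å for Si8-N6 came out 0.15 Å too short, which counts as a hit. The path closes with an Si8-N6 distance of 1.76 Å at the product end of the path.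

Next question: how far has each bond come? The charges are IAO charges and the bond orders are of Wiberg's kind, in the IAO basis, at B3LYP-D3(BJ)/def2-SVP. I note Si8-N6 with a bond order of 0.25 at the transition state and Si8-C9 with a bond order of 0.25. The chain carries C9-C2 with a bond order of 1.32 and C2-N6 with a bond order of 2.32. Si8-N6 has covered 28% of the way to its product bond order, and Si8-C9 has covered 73% of the way to its product bond order. On average the two forming and breaking bonds stand at 50% of their change in bond order. The blind forecast that the transition state would be central holds: the transition state is central.

Charges next, one atom at a time. I compare Si8 with a charge of 0.78 e at the reactant end of the path and Si8 with a charge of 0.96 e at the transition state. The same check gives N6 with a charge of -0.25 e at the reactant end of the path and N6 with a charge of -0.36 e at the transition state. The last check gives C9 with a charge of -0.55 e at the reactant end of the path and C9 with a charge of -0.54 e at the transition state.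

Now I need energies. Energies are given in electronic energy at ωB97M-V/def2-TZVP//B3LYP-D3(BJ)/def2-SVP in the gas phase and a barrier is counted from the minimum at the reactant end of the path, unless something else is named. The two ends of the path come first. I put down a 9.6 kcal/mol reaction energy in electronic energy between the minima at the two ends of the path at ωB97M-V/def2-TZVP//B3LYP-D3(BJ)/def2-SVP in the gas phase. At this level the step is further uphill than the roughly balanced one that the forecaster expected.

The medium comes next. At B3LYP-D3(BJ)/def2-SVP, in electronic energy, a conductor-like polarizable continuum model of acetonitrile in place of the gas phase raises the barrier, counted from the reactant at its lowest located minimum, by 2.1 kcal/mol. At B3LYP-D3(BJ)/def2-SVP, in electronic energy, the SMD (solvation model based on density) continuum model of acetonitrile in place of the gas phase raises the barrier, counted from the reactant at its lowest located minimum, by 2.3 kcal/mol. At B3LYP-D3(BJ)/def2-SVP, in electronic energy, a conductor-like polarizable continuum model of toluene in place of the gas phase raises the barrier, counted from the reactant at its lowest located minimum, by 1.2 kcal/mol.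

Now the climb itself, method by method. The barrier in electronic energy above the minimum at the reactant end of the path in the gas phase, always with the saddle point and the minima on both sides as optimised at B3LYP-D3(BJ)/def2-SVP, comes to 55.0 kcal/mol at B3LYP-D3(BJ)/def2-SVP, 54.7 kcal/mol at B3LYP/6-31G(d), 53.5 kcal/mol at B3LYP-D3(BJ)/6-31G(d), 53.8 kcal/mol at PBE0-D3(BJ)/def2-SVP and 52.4 kcal/mol at ωB97M-V/def2-TZVP. The blind forecast of 31.0 kcal/mol for the barrier in electronic energy above the minimum at the reactant end of the path at ωB97M-V/def2-TZVP//B3LYP-D3(BJ)/def2-SVP in the gas phase came out 21.4 kcal/mol too low.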